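`C[C:8](/[CH:9]=[CH:7]/c1ccccc1)=[N+:6]=[N-:4]`

Note to self on this series: the one position that varies is the group on C7, and seven groups are tried there: phenyl, 2-chlorophenyl, 4-bromophenyl, 4-chlorophenyl, 3,5-difluorophenyl, dimethylcarbamoyl and 4-pyridyl.

Start with the phenyl member as drawn: `C[C:8](/[CH:9]=[CH:7]/c1ccccc1)=[N+:6]=[N-:4]>>C[C:8]1=[CH:9][C@H:7](c2ccccc2)[N:4]=[N:6]1`. Walk along the chain. C8 carries a methyl group and the diazo unit, N6 and then N4, with N4 at the terminus. C9 links C8 to C7, and C7 holds the varied group. One bond forms in every member, C7-N4, and none is drawn as breaking. C7-C9 and C8-N6 each drop to a single bond, and C9-C8 rises to a double bond. The product `CC1=C[C@H](c2ccccc2)N=N1` holds a five-membered ring with two neighbouring nitrogens in it.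

What differs sits directly on C7, the carbon that takes up the new bond to N4. The rest of the chain is drawn alike in all seven. Five members put a six-carbon ring on C7: the phenyl member has it bare, the other four carry halogen. In `C[C:8](/[CH:9]=[CH:7]/c1ccccc1Cl)=[N+:6]=[N-:4]` the chlorine stands on the ring carbon next to the one bonded to C7. In `C[C:8](/[CH:9]=[CH:7]/c1ccc(Br)cc1)=[N+:6]=[N-:4]` and `C[C:8](/[CH:9]=[CH:7]/c1ccc(Cl)cc1)=[N+:6]=[N-:4]` the halogen stands opposite that carbon, and `C[C:8](/[CH:9]=[CH:7]/c1cc(F)cc(F)c1)=[N+:6]=[N-:4]` has two fluorines on the ring. The 4-pyridyl member, `C[C:8](/[CH:9]=[CH:7]/c1ccncc1)=[N+:6]=[N-:4]`, also has a six-membered ring on C7, with a ring nitrogen opposite the point of attachment. The dimethylcarbamoyl member, `C[C:8](/[CH:9]=[CH:7]/C(=O)N(C)C)=[N+:6]=[N-:4]`, stands apart: C7 is bonded to a carbonyl carbon, and the group holds no ring.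

Open questions: how high is the barrier to closing this ring, how much does it move when the group on C7 is swapped, and which other quantity changes from member to member along with it?

The setting, unless another is named: electronic energy, ωB97M-V/def2-TZVP//B3LYP-D3(BJ)/def2-SVP, the gas phase, with a barrier measured from the minimum at the reactant end of the path.

In rising order of the barrier in electronic energy above the minimum at the reactant end of the path at ωB97M-V/def2-TZVP//B3LYP-D3(BJ)/def2-SVP in the gas phase: the 2-chlorophenyl member, 22.0 kcal/mol, and the dimethylcarbamoyl member, 22.3 kcal/mol, and the phenyl member, 22.4 kcal/mol, and the 4-bromophenyl member, 22.5 kcal/mol, and the 4-chlorophenyl member, 22.5 kcal/mol, and the 3,5-difluorophenyl member, 22.7 kcal/mol, and the 4-pyridyl member, 22.8 kcal/mol, about the same. That comes to a range of 0.8 kcal/mol between the lowest and the highest value of the barrier in electronic energy above the minimum at the reactant end of the path at ωB97M-V/def2-TZVP//B3LYP-D3(BJ)/def2-SVP in the gas phase in the series.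

Now the reaction energy, member by member. The ring closure of the 2-chlorophenyl case carries a reaction energy for the 2-chlorophenyl member of -14.4 kcal/mol in electronic energy between the minima at the two ends of the path at ωB97M-V/def2-TZVP//B3LYP-D3(BJ)/def2-SVP in the gas phase. Next to it stands a reaction energy for the dimethylcarbamoyl member of -12.0 kcal/mol in electronic energy between the minima at the two ends of the path at ωB97M-V/def2-TZVP//B3LYP-D3(BJ)/def2-SVP in the gas phase. Then comes a reaction energy for the phenyl member of -13.3 kcal/mol in electronic energy between the minima at the two ends of the path at ωB97M-V/def2-TZVP//B3LYP-D3(BJ)/def2-SVP in the gas phase. After that stands a reaction energy for the 4-bromophenyl member of -13.0 kcal/mol in electronic energy between the minima at the two ends of the path at ωB97M-V/def2-TZVP//B3LYP-D3(BJ)/def2-SVP in the gas phase. Its neighbour with a chlorine at the same ring position has a reaction energy for the 4-chlorophenyl member of -13.1 kcal/mol in electronic energy between the minima at the two ends of the path at ωB97M-V/def2-TZVP//B3LYP-D3(BJ)/def2-SVP in the gas phase. With two fluorines on the ring there is a reaction energy for the 3,5-difluorophenyl member of -12.3 kcal/mol in electronic energy between the minima at the two ends of the path at ωB97M-V/def2-TZVP//B3LYP-D3(BJ)/def2-SVP in the gas phase. With a ring nitrogen there is a reaction energy for the 4-pyridyl member of -12.2 kcal/mol in electronic energy between the minima at the two ends of the path at ωB97M-V/def2-TZVP//B3LYP-D3(BJ)/def2-SVP in the gas phase.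

Two things are left to pin down at the saddle point: where it lies along the path, and what charge sits on the two atoms of the new bond. Bond orders are Wiberg bond orders in the IAO basis and charges are IAO charges, at B3LYP-D3(BJ)/def2-SVP. Where on the path does the transition state lie in these seven? The transition state is early in all seven members.

What charge does C7 carry there, right next to the varied group? In rising order of the charge on C7 at the transition state: the dimethylcarbamoyl member, -0.25 e; the 2-chlorophenyl member, -0.19 e, and the 3,5-difluorophenyl member, -0.18 e, and the 4-bromophenyl member, -0.18 e, and the 4-chlorophenyl member, -0.18 e, and the 4-pyridyl member, -0.18 e, and the phenyl member, -0.18 e, about the same.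

And N4, the other atom of the C7-N4 bond? The calculation finds a charge of -0.09 e on N4 at the transition state of the 2-chlorophenyl member, a charge of -0.10 e on N4 at the transition state of the dimethylcarbamoyl member and a charge of -0.10 e on N4 at the transition state of the phenyl member. Beside those stand a charge of -0.10 e on N4 at the transition state of the 4-bromophenyl member, a charge of -0.10 e on N4 at the transition state of the 4-chlorophenyl member and a charge of -0.09 e on N4 at the transition state of the 3,5-difluorophenyl member. That leaves a charge of -0.08 e on N4 at the transition state of the 4-pyridyl member.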